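Can you walk me through `C[C@:6]12[CH:3]=[CH:9][C@H:5]([CH2:4][CH2:10]1)[C:11](C(F)(F)F)=[C:2]2[N+](=O)[O-]>>C[c:6]1[cH:3][cH:9][cH:5][c:11](C(F)(F)F)[c:2]1[N+](=O)[O-].[CH2:4]=[CH2:10]`: how high is the barrier, and what does the transition state look like?

The first thought of a forecaster who saw only the structures was that C4 and C10 would leave as ethylene and that the other six ring carbons would become a benzene ring. As drawn, from left to right, this step is a retro-Diels-Alder loss of an alkene from a bicyclooctadiene to an arene.

Let us read the drawing slowly, atom by atom. C6 carries the methyl group and is bonded to C3, C2 and C10. C5 carries one hydrogen and is bonded to C9, C11 and C4. C2 bears the nitro group, C11 bears the trifluoromethyl group, and these two carbons share a double bond. C3 and C9 share the other double bond of the reactant. C4 and C10 are the two methylene carbons of the bridge. Two bonds break as drawn, C6-C10 and C5-C4, and in the same step C4-C10 rises to a double bond.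

Now follow the forecaster's reasoning. The forecaster reasoned that building the benzene ring would release a great deal of energy. It concluded that the transition state should therefore come early. The forecaster thought that the same gain should keep the barrier down. It assumed that the nitro and trifluoromethyl groups would push the barrier up a touch. The forecaster argued that the methyl group on C6 would make C6-C10 weaker and longer from the start. That bond was therefore expected to be stretched slightly more at the transition state than C5-C4.

Let us now turn to the calculation and take the questions one at a time. How long are the two breaking bonds before anything happens? The optimised structure starts with C6-C10 measuring 1.58 Å at the reactant end of the path and C5-C4 measuring 1.57 Å. What do they measure at the saddle point? The calculation has C6-C10 measuring 2.11 Å at the transition state. The forecast of 2.20 Å for C6-C10 proved 0.09 Å too long, which counts as a hit. The other breaking bond appears as C5-C4 measuring 2.08 Å. The forecast of 2.12 Å for C5-C4 proved 0.04 Å too long, which counts as a hit. Side by side, C6-C10 at the transition state, 2.11 Å, and C5-C4, 2.08 Å, are about the same.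

A length is one view of a bond, and its bond order is another. The charges are IAO charges and the bond orders are of Wiberg's kind, in the IAO basis, at B3LYP-D3(BJ)/def2-SVP. The bond order of C6-C10 at the transition state, 0.46, and that of C5-C4, 0.48, are about the same. How far along does that put each bond? C6-C10 stands at 51% of its change in bond order at the transition state, and C5-C4 stands at 50% of its change in bond order. The blind forecast that the transition state would be early does not hold: this is a central transition state. C6-C10 and C5-C4 are about equally far along at the transition state. Followed from end to end, the path runs in one stage, and along the path C6-C10 and C5-C4 change together.

What is the rest of the skeleton doing at that moment? The departing bridge shows a bond order of 1.42 for C4-C10 at the transition state. The two drawn double bonds of the ring carry a bond order of 1.69 for C3-C9 and a bond order of 1.57 for C11-C2. Four ring bonds drawn single in the reactant stand next to the two bridgehead carbons. Around C6 the saddle point carries a bond order of 1.17 for C6-C3 at the transition state and a bond order of 1.16 for C6-C2. Around C5 it carries a bond order of 1.19 for C9-C5 and a bond order of 1.19 for C5-C11.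

And the charges, from the start of the path to the saddle point? One end of the bridge has C4 with a charge of -0.23 e at the reactant end of the path and C4 with a charge of -0.27 e at the transition state. The other end has C10 with a charge of -0.23 e at the reactant end of the path and C10 with a charge of -0.27 e at the transition state. One bridgehead has C6 with a charge of 0.03 e at the reactant end of the path and C6 with a charge of 0.04 e at the transition state. The other bridgehead has C5 with a charge of -0.11 e at the reactant end of the path and C5 with a charge of -0.10 e at the transition state.

Now we come to the energies, and we need to fix how they are counted. The level is ωB97M-V/def2-TZVP//B3LYP-D3(BJ)/def2-SVP in the gas phase, the energies are given in electronic energy and a barrier is counted from the minimum at the reactant end of the path, unless something else is named. Does the surrounding medium move the barrier? Going from the gas phase to the SMD (solvation model based on density) continuum model of acetonitrile at B3LYP-D3(BJ)/def2-SVP, in electronic energy, moves the barrier, counted from the reactant at its lowest located minimum, by 0.2 kcal/mol: the two values count as about the same. Going from the gas phase to the SMD (solvation model based on density) continuum model of toluene at B3LYP-D3(BJ)/def2-SVP, in electronic energy, moves the barrier, counted from the reactant at its lowest located minimum, by 0.4 kcal/mol: the two values count as about the same.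

And the height itself? Keeping the structures of the saddle point and of the minima on both sides as B3LYP-D3(BJ)/def2-SVP gave them, the barrier in electronic energy above the minimum at the reactant end of the path in the gas phase is 28.6 kcal/mol at B3LYP-D3(BJ)/def2-SVP, 32.7 kcal/mol at M06-2X/6-311+G(d,p), 33.6 kcal/mol at M06-2X/6-31G(d), 34.5 kcal/mol at PBE0-D3(BJ)/def2-SVP and 35.7 kcal/mol at ωB97M-V/def2-TZVP. The blind forecast of 30.0 kcal/mol for the barrier in electronic energy above the minimum at the reactant end of the path at ωB97M-V/def2-TZVP//B3LYP-D3(BJ)/def2-SVP in the gas phase proved 5.7 kcal/mol too low.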